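Let me start from the bonds. In `C[CH2:2][CH:5](C)[NH:9][CH2:1]N>>C[CH-:5]/[NH+:9]=[CH:1]\N.C[CH3:2]` one bond forms, C2-H1. Two bonds break, C5-C2 and C1-H1. Which other reactions change these same bonds? I hold that question until I know the case itself.

The reactant is `C[CH2:2][CH:5](C)[NH:9][CH2:1]N`, a single molecule. N9 sits between C5 and C1. C5 carries the ethyl group through C2. C1 carries H1 and an amino group. So the ethyl group leaves C5, picks up H1 from C1, and departs as `C[CH3:2]`. What stays is `C[CH-:5]/[NH+:9]=[CH:1]\N`, drawn with a negative formal charge on C5, a positive one on N9, and a double bond from N9 to C1. C1-N9 rises to a double bond in the drawing. I trace the reacting atoms: C2, C5, N9, C1, H1, and back to C2. At the transition state the reacting atoms form a ring of five atoms.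

How far have the breaking bonds come at the top? To be clear on terms, by bond order is meant the Wiberg bond order in the IAO basis, at B3LYP-D3(BJ)/def2-SVP. On that measure, C5-C2 is further along than C1-H1 at the transition state. As for where the top lies along the path, the saddle point is central.

Now the energy. One convention, stated once: what follows is electronic energy at ωB97M-V/def2-TZVP on geometries from B3LYP-D3(BJ)/def2-SVP in the gas phase wherever nothing else is named, with each barrier counted from the minimum at the reactant end of the path. How high is the climb? The calculation finds an 83.1 kcal/mol barrier in electronic energy above the minimum at the reactant end of the path at ωB97M-V/def2-TZVP//B3LYP-D3(BJ)/def2-SVP in the gas phase. And where does the path end? It ends with a reaction energy of 50.2 kcal/mol in electronic energy between the minima at the two ends of the path at ωB97M-V/def2-TZVP//B3LYP-D3(BJ)/def2-SVP in the gas phase.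

Back to my opening question. What ties the relatives of this reaction into one class?

What makes these reactions one class: C2-H1 forms, C5-C2 and C1-H1 break, and C5-N9 and C1-N9 change their bond order; one reactant molecule; the RGD1 data set, computed anew at B3LYP-D3(BJ)/def2-SVP. Nothing else is shared by rule. The numbers of the class are counted over 43 of the reactions of this class from the RGD1 data set that we have computed anew, each with a path of our own that joins its two ends.

I take the middle of that set as my anchor. It is a median barrier of the class of 83.9 kcal/mol in electronic energy above the minimum at the reactant end of the path. Toward the bottom of the spread stands a 10th-percentile barrier of the class of 74.2 kcal/mol.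

What does the card say for my case when my case is left out? Here the class card's estimate of 84.1 kcal/mol for the barrier in electronic energy above the minimum at the reactant end of the path at ωB97M-V/def2-TZVP//B3LYP-D3(BJ)/def2-SVP in the gas phase, made without this reaction, came out 1.0 kcal/mol too high. How well does this way of estimating do across the set? The count yields a mean absolute error of 5.2 kcal/mol for the card's own estimate of the barrier in electronic energy (the median of the other members), each member left out in turn.

Lengths remain. I go bond by bond. For the forming bond, the class card's estimate of 1.47 Å for C2-H1 at the transition state, made without this reaction, came out 0.02 Å too short. For the carbon-carbon bond that breaks, the class card's estimate of 2.60 Å for C5-C2 at the transition state, made without this reaction, came out exactly right. For the bond from C1 to hydrogen, the class card's estimate of 1.36 Å for C1-H1 at the transition state, made without this reaction, came out 0.04 Å too long. I close with the optimised saddle point of this reaction, which has C2-H1 at 1.49 Å and C5-C2 at 2.60 Å and C1-H1 at 1.32 Å at the transition state.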